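Before any number is quoted, what do the drawn structures themselves say? The reactant `Clc1ccccc1[C:9]1=[CH:7][CH:2]=[CH:5]C[CH2:1]1` is a six-membered carbocycle with two ring double bonds next to each other, and its carbon C9 carries a chlorophenyl group. C9 is joined on one side to C7 and on the other to C1, the saturated carbon that holds H1. From C7 the chain runs on through C2 to C5, and a methylene group links C5 back to C1. The aryl group thus sits directly beside the carbon that gives up the hydrogen.

What has to change to reach `Clc1ccccc1[C:9]1=[CH:1]C[CH2:5][CH:2]=[CH:7]1`? H1-C1 breaks and H1-C5 forms. C1-C9 rises to a double bond and C9-C7 drops to a single bond. C7-C2 rises to a double bond and C2-C5 drops to a single bond. C9 keeps its aryl group and remains part of a double bond on both sides of the arrow.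

How high is the saddle point for this hydrogen shift, and what exactly does such a figure refer to? A barrier means nothing until its convention is fixed: energies are given in electronic energy at ωB97M-V/def2-TZVP//B3LYP-D3(BJ)/def2-SVP in the gas phase, unless something else is named, and a barrier is counted from the reactant at its lowest located minimum. In that convention the hydrogen transfer from C1 to C5 costs a 45.8 kcal/mol barrier in electronic energy above the reactant at its lowest located minimum at ωB97M-V/def2-TZVP//B3LYP-D3(BJ)/def2-SVP in the gas phase.

Is that figure tied to one level of theory? With every structure kept as it is, on the geometries optimised at B3LYP-D3(BJ)/def2-SVP, the saddle point's and those of the minima on both sides, the barrier in electronic energy above the reactant at its lowest located minimum in the gas phase comes to 44.7 kcal/mol at B3LYP-D3(BJ)/def2-SVP, 45.3 kcal/mol at B3LYP-D3(BJ)/def2-TZVP, 45.8 kcal/mol at M06-2X/def2-TZVP and 45.8 kcal/mol at ωB97M-V/def2-TZVP.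

How does each of the others stand against the level that supplied the geometries? For the same functional with another basis, set against B3LYP-D3(BJ)/def2-SVP, B3LYP-D3(BJ)/def2-TZVP//B3LYP-D3(BJ)/def2-SVP moves the barrier, counted from the reactant at its lowest located minimum, by 0.6 kcal/mol, which counts as about the same, both in electronic energy in the gas phase. For the second functional, set against B3LYP-D3(BJ)/def2-SVP, M06-2X/def2-TZVP//B3LYP-D3(BJ)/def2-SVP raises the barrier, counted from the reactant at its lowest located minimum, by 1.1 kcal/mol, both in electronic energy in the gas phase.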